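What sits on the reacting atoms? In the diene `[CH2:5]=[CH:6]/[CH:2]=[CH:7]/C(F)(F)F` the four carbons C7, C2, C6 and C5 form the conjugated chain. C7 carries the trifluoromethyl group, and C5 is a plain methylene end. In the second molecule, `O=C1[CH:3]=[CH:9]CO1`, the double bond C3-C9 lies inside a five-membered lactone ring. C3 is joined to the carbonyl carbon, and C9 to the ring methylene next to the ring oxygen.

Which bonds must change? C5-C3 forms and C7-C9 forms, so a new ring closes onto the lactone. C5-C6 and C2-C7 each drop to a single bond, C3-C9 drops to a single bond too, and C6-C2 rises to a double bond. The product is `O=C1OC[C@@H]2[C@H]1CC=C[C@@H]2C(F)(F)F`. At the endo transition state the reacting atoms form a ring of six atoms.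

How high would one place the climb from the structures alone? The forecaster reasoned that the trifluoromethyl group pulls electron density out of the diene. It reasoned that this should weaken the match with a lactone double bond already drained by its carbonyl group. The forecaster expected close contact between the trifluoromethyl group and the lactone ring to add to the cost, and it expected a further penalty from the cyclic alkene. For the reaction energy, the forecaster argued that trading two pi bonds for two sigma bonds should release energy, and it thought that the trifluoromethyl group on the new saturated carbon would take a slice off the gain.

An energy needs a convention: energies are given in electronic energy at ωB97M-V/def2-TZVP//B3LYP-D3(BJ)/def2-SVP in the gas phase, unless something else is named, and a barrier is counted from the separated molecules. For the saddle point the calculation finds a barrier of 19.3 kcal/mol in electronic energy above the separated molecules at ωB97M-V/def2-TZVP//B3LYP-D3(BJ)/def2-SVP in the gas phase. On that height, the blind forecast of 26.0 kcal/mol for the barrier in electronic energy above the separated molecules at ωB97M-V/def2-TZVP//B3LYP-D3(BJ)/def2-SVP in the gas phase lies 6.7 kcal/mol over the calculated value. The blind forecast of -30.0 kcal/mol for the reaction energy in electronic energy between the separate, relaxed molecules of the two sides at ωB97M-V/def2-TZVP//B3LYP-D3(BJ)/def2-SVP in the gas phase lies 12.7 kcal/mol over the calculated value.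

What do the other kinds of energy make of the same saddle point? With vibrations in their ground state, going from electronic energy to electronic energy with zero-point energy at B3LYP-D3(BJ)/def2-SVP in the gas phase raises the barrier, counted from the separated molecules, by 1.9 kcal/mol. The thermal step is next: going from electronic energy to enthalpy at B3LYP-D3(BJ)/def2-SVP in the gas phase raises the barrier, counted from the separated molecules, by 1.1 kcal/mol.

The free energy comes after that, and here going from electronic energy to free energy (harmonic, 1 atm) at B3LYP-D3(BJ)/def2-SVP in the gas phase raises the barrier, counted from the separated molecules, by 15.7 kcal/mol. Treating the low modes differently yields a barrier of 35.4 kcal/mol in free energy (low modes after Grimme, 1 atm) above the separated molecules at ωB97M-V/def2-TZVP//B3LYP-D3(BJ)/def2-SVP in the gas phase.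

A free energy also needs a standard state, the agreed reference concentration or pressure at which every species is counted, which for dissolved species is one mole per litre. On that basis the computed structure has a barrier of 33.5 kcal/mol in free energy (low modes after Grimme, 1 M) above the separated molecules at ωB97M-V/def2-TZVP//B3LYP-D3(BJ)/def2-SVP in the gas phase.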